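Four bonds have to change in `C[c:5]1nc[cH:2][n:1][n:4]1.C1CC1[C:3]#[CH:7]>>C[c:5]1nc[cH:2][cH:7][c:3]1C1CC1.[N:1]#[N:4]`: C5-C3 and C2-C7 have to form, and C5-N4 and N1-C2 have to break. As drawn, from left to right, this step is a Diels-Alder reaction of a triazine or pyridazine with an alkyne in which dinitrogen leaves in the same kinetic step. From the saddle point the path followed at this level leads down to the aromatic ring and dinitrogen and passes the bicyclic adduct's geometry without stopping at a minimum. The triazine, `C[c:5]1nc[cH:2][n:1][n:4]1`, is a six-membered ring of three nitrogen and three carbon atoms, in which N1 and N4 are bonded to each other. C5 lies between N4 and the unlabelled ring nitrogen and bears a methyl group. C2 lies between N1 and the unlabelled ring carbon and bears a hydrogen. The alkyne, `[CH:7]#[C:3]C1CC1`, is terminal: C3 bears a cyclopropyl group, C7 bears a hydrogen, and a triple bond joins the two. C5-C3 links the methyl-bearing carbon to the cyclopropyl-bearing carbon, and C2-C7 links the two hydrogen-bearing carbons. With C5-N4 and N1-C2 broken, N4 and N1 leave the ring as `N#N`. The new ring, in `C[c:5]1nc[cH:2][cH:7][c:3]1C1CC1`, is a pyridine, six-membered with one nitrogen, and C3-C7 is now one of its ring bonds; C5 bears the methyl group, C3 the cyclopropyl group, and C2 and C7 one hydrogen each. In this class two molecules meet at the saddle point; its barriers here are measured from the separated molecules, at B3LYP-D3(BJ)/def2-SVP, gas phase, on that level's own geometries and harmonic frequencies. The energy that vibrations keep at absolute zero, the zero-point energy, differs between starting point and saddle point: that difference is added to the electronic barrier. +1.1 kcal/mol: that is the correction of this step, whose barrier is 20.4 kcal/mol in electronic energy and 21.5 kcal/mol with zero-point energy. A median correction of +0.8 kcal/mol comes from 296 counted steps of the class; the range +0.5 kcal/mol to +1.1 kcal/mol covers four of five; the step told here lies at the upper end of that range. The rule to carry over: electronic barrier plus 0.8 kcal/mol gives the barrier with zero-point energy, within 0.3 kcal/mol for at least four in five counted steps. Here: 21.2 kcal/mol by the sum, 21.5 kcal/mol by the calculation: 0.3 kcal/mol apart, inside the margin.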